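`c1[nH][n:6][n:7][c:8]1[C:3]#[N:4]`

Two bonds carry this rearrangement: N4-N7 forms and C3-C8 breaks. That is all the drawn structures ask for, and it is worth checking against them atom by atom. The reactant is `c1[nH][n:6][n:7][c:8]1[C:3]#[N:4]`, a five-membered ring with three nitrogen atoms and a cyano group on the ring carbon C8. The cyano carbon C3 is the atom joined to C8, and N4 sits at the outer end of the group. N7 is the ring nitrogen next to C8. In the product, `C1=[C:8]=[N+:7]([N+:4]#[C-:3])[N-:6]N1`, the same two-atom group hangs on N7 through N4, and C3 is now the free end, drawn with a negative formal charge. The group has changed both its ring atom and the end by which it is held. The four atoms C3, N4, N7 and C8 make up the ring of reacting atoms at the transition state.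

What has to be known before anything is said about how this goes? Which of the two bonds changes ahead of the other, or do they change as one? Where on the path does the top lie? How high is it?

A statement about how much of a bond exists needs a measure. For that, the charges are IAO charges and the bond orders are of Wiberg's kind, in the IAO basis. A statement about height needs a convention as well: unless something else is named, an energy here is an electronic energy at B3LYP-D3(BJ)/def2-SVP in the gas phase, and a barrier is counted from the minimum at the reactant end of the path.

The place to look is the contact between N4 and N7, with an eye kept on the bond that still ties C3 to C8. The calculation places a point there: 26% into the stretch of the path in which the bonds change, the electronic energy at B3LYP-D3(BJ)/def2-SVP in the gas phase stands at 113.7 kcal/mol above the minimum at the reactant end of the path; N4-N7 is 1.72 Å long (bond order 0.52), C3-C8 is 1.57 Å long (0.98).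

Those are the positions at one point only. What a sceptic wants next is the other side of the top, where the question turns to what remains between C3 and C8 and to what the link from N4 to N7 has become. The calculation has it that 76% into that stretch the energy stands at 120.9 kcal/mol; N4-N7 is 1.37 Å long (bond order 1.01), C3-C8 is 2.20 Å long (0.47).

Where between these two points is the summit? According to the calculation, the transition state comes at 49% of the stretch of the path in which the bonds change. How high is it? For the climb the calculation gives a barrier of 127.1 kcal/mol in electronic energy above the minimum at the reactant end of the path at B3LYP-D3(BJ)/def2-SVP in the gas phase. Does that height depend on the method used for the energy? On the same geometries the second method gives a barrier of 125.2 kcal/mol in electronic energy above the minimum at the reactant end of the path at ωB97M-V/def2-TZVP//B3LYP-D3(BJ)/def2-SVP in the gas phase.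

One question is still open, the one on sequence, and it is settled by following both bond orders over the whole stretch. By that count, along the path C3-C8 lags behind N4-N7.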